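Notes for later, kept plain. At the reactant end of the path the anion stands with all its bonds as drawn, and the step to read through is `CC(=O)OC[C:2]1([C:5](=[O:3])[N-:9][Br:8])CCC1>>CC(=O)OC[C:2]1([N:9]=[C:5]=[O:3])CCC1.[Br-:8]`. As drawn, from left to right, this step is a Hofmann rearrangement of an N-haloamide anion to an isocyanate and a halide ion.

The anion with its labels: `CC(=O)OC[C:2]1([C:5](=[O:3])[N-:9][Br:8])CCC1`. The molecule holds a four-membered carbon ring and, on a side chain, an ester group that carries no label of interest. C2 belongs to the ring and carries C5. C5 is a carbonyl carbon, double-bonded to O3 and single-bonded to N9. N9 carries the negative charge and is bonded to Br8. On the left, N9 has no bond to C2. On the right, `CC(=O)OC[C:2]1([N:9]=[C:5]=[O:3])CCC1` has N9 bonded directly to C2, C5 is double-bonded to both N9 and O3, and the free ion `[Br-]` stands apart.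

Reading the two sides against each other: C2-N9 forms, C2-C5 breaks, N9-Br8 breaks. C5-N9 rises to a double bond. The ester group and the ring are drawn alike on both sides. So C2 trades one neighbour, C5, for another, N9, and Br8 leaves N9. Open so far: the place of the transition state, its height, the order of the bond changes.

For the bonds, by bond order is meant the Wiberg bond order in the IAO basis. Energies are given in electronic energy at B3LYP-D3(BJ)/ma-def2-SVP (with p functions on hydrogen) in a conductor-like polarizable continuum model of water and a barrier is counted from the minimum at the reactant end of the path, unless something else is named; the geometries were optimised in that medium too. The path runs in one stage.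

Look at N9, with its contact to C2 and its bond to Br8: the point at 2% of the stretch of the path in which the bonds change has an electronic energy at B3LYP-D3(BJ)/ma-def2-SVP (with p functions on hydrogen) in a conductor-like polarizable continuum model of water of 5.8 kcal/mol above the minimum at the reactant end of the path, with 2.37 Å for C2-N9 (bond order 0.04), 1.59 Å for C2-C5 (0.86), 2.15 Å for N9-Br8 (0.82).

Where does the transition state lie? The transition state lies at 38% of the stretch of the path in which the bonds change. The climb to it comes out as a barrier that comes to 15.5 kcal/mol above the minimum at the reactant end of the path, in electronic energy at B3LYP-D3(BJ)/ma-def2-SVP (with p functions on hydrogen) in a conductor-like polarizable continuum model of water. Beside it stands a barrier that comes to 19.5 kcal/mol above the minimum at the reactant end of the path, in electronic energy at ωB97M-V/def2-TZVP//B3LYP-D3(BJ)/ma-def2-SVP (with p functions on hydrogen) in a conductor-like polarizable continuum model of water.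

Do the bonds change together or one after the other? Along the path C2-N9 lags behind N9-Br8. For each of the three bonds on its own, N9-Br8 reaches half of its change at 32% of the stretch of the path in which the bonds change, C2-C5 reaches half of its change at 43% of that stretch and C2-N9 reaches half of its change at 58% of that stretch.

Back to C2 and its two neighbours N9 and C5, with Br8 in view too: the point at 100% of the stretch of the path in which the bonds change has an electronic energy at B3LYP-D3(BJ)/ma-def2-SVP (with p functions on hydrogen) in a conductor-like polarizable continuum model of water of 27.3 kcal/mol below the minimum at the reactant end of the path, with 1.50 Å for C2-N9 (bond order 0.87), 2.16 Å for C2-C5 (0.05), 3.17 Å for N9-Br8 (0.01). The path goes on beyond the point at 100% of that stretch: the energy there is still 19.0 kcal/mol above the minimum at the product end of the path. The step comes out with a reaction energy of -46.3 kcal/mol between the minima at the two ends of the path, in electronic energy at B3LYP-D3(BJ)/ma-def2-SVP (with p functions on hydrogen) in a conductor-like polarizable continuum model of water.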